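The ring of atoms in which the bonds change belongs to the step `C/[N+:6]([O-:3])=[CH:7]/C1CC1.c1coc(C[C:9]#[CH:2])n1>>C[N:6]1[O:3][C:9](Cc2ncco2)=[CH:2][C@@H:7]1C1CC1`: at the saddle point the reacting atoms O3, N6, C7, C2 and C9 form a ring of five atoms. As drawn, from left to right, this step is a 1,3-dipolar cycloaddition of a nitrone to an alkyne.

In the left-hand partner, N6 carries a methyl group and O3, and C7 carries the cyclopropyl group. In the right-hand partner, C9 carries the methylene link to the oxazole ring, and C2 is the terminal carbon of the triple bond. The new bonds are C7-C2 and O3-C9. C7-N6 drops to a single bond. C2-C9, drawn triple in the alkyne, stands as a double bond in the product.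

The saddle point and the minima on both sides were optimised at B3LYP-D3(BJ)/def2-SVP, and every other level named here is a single point on those geometries. How far apart do the levels place this barrier, and where does each one place it? Unless something else is named, an energy here is an electronic energy at B3LYP-D3(BJ)/def2-SVP in the gas phase and a barrier is counted from the separated molecules.

Three of the levels share a functional and differ in basis set. For the first of them, in electronic energy in the gas phase, the change from B3LYP-D3(BJ)/def2-SVP to ωB97X-D/def2-SVP//B3LYP-D3(BJ)/def2-SVP raises the barrier, counted from the separated molecules, by 2.4 kcal/mol. For the second, in electronic energy in the gas phase, the change from B3LYP-D3(BJ)/def2-SVP to ωB97X-D/6-311+G(d,p)//B3LYP-D3(BJ)/def2-SVP raises the barrier, counted from the separated molecules, by 6.8 kcal/mol. For the third, in electronic energy in the gas phase, the change from B3LYP-D3(BJ)/def2-SVP to ωB97X-D/def2-TZVP//B3LYP-D3(BJ)/def2-SVP raises the barrier, counted from the separated molecules, by 8.5 kcal/mol. A fourth level keeps that last basis set and changes the functional: in electronic energy in the gas phase, the change from B3LYP-D3(BJ)/def2-SVP to ωB97M-V/def2-TZVP//B3LYP-D3(BJ)/def2-SVP raises the barrier, counted from the separated molecules, by 5.4 kcal/mol. The fifth level differs in both functional and basis set: in electronic energy in the gas phase, the change from B3LYP-D3(BJ)/def2-SVP to M06-2X/6-31G(d)//B3LYP-D3(BJ)/def2-SVP raises the barrier, counted from the separated molecules, by 1.8 kcal/mol.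

Now the barriers themselves, level by level in the same order. The saddle point as optimised carries a barrier that comes to 5.7 kcal/mol in electronic energy above the separated molecules at B3LYP-D3(BJ)/def2-SVP in the gas phase. The first single point yields a barrier that comes to 8.1 kcal/mol in electronic energy above the separated molecules at ωB97X-D/def2-SVP//B3LYP-D3(BJ)/def2-SVP in the gas phase. Next comes a barrier that comes to 12.5 kcal/mol in electronic energy above the separated molecules at ωB97X-D/6-311+G(d,p)//B3LYP-D3(BJ)/def2-SVP in the gas phase. The basis-set series closes with a barrier that comes to 14.2 kcal/mol in electronic energy above the separated molecules at ωB97X-D/def2-TZVP//B3LYP-D3(BJ)/def2-SVP in the gas phase. The fourth level yields a barrier that comes to 11.1 kcal/mol in electronic energy above the separated molecules at ωB97M-V/def2-TZVP//B3LYP-D3(BJ)/def2-SVP in the gas phase. The fifth level leaves a barrier that comes to 7.5 kcal/mol in electronic energy above the separated molecules at M06-2X/6-31G(d)//B3LYP-D3(BJ)/def2-SVP in the gas phase.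

What separates the two ends of the step at each of these levels? The order of levels stays as it was. The level of the geometry assigns the step a -52.3 kcal/mol reaction energy in electronic energy between the separate, relaxed molecules of the two sides at B3LYP-D3(BJ)/def2-SVP in the gas phase. The first single point assigns it a -58.0 kcal/mol reaction energy in electronic energy between the separate, relaxed molecules of the two sides at ωB97X-D/def2-SVP//B3LYP-D3(BJ)/def2-SVP in the gas phase. Next comes a -50.4 kcal/mol reaction energy in electronic energy between the separate, relaxed molecules of the two sides at ωB97X-D/6-311+G(d,p)//B3LYP-D3(BJ)/def2-SVP in the gas phase. The basis-set series closes with a -49.6 kcal/mol reaction energy in electronic energy between the separate, relaxed molecules of the two sides at ωB97X-D/def2-TZVP//B3LYP-D3(BJ)/def2-SVP in the gas phase. The fourth level assigns a -52.8 kcal/mol reaction energy in electronic energy between the separate, relaxed molecules of the two sides at ωB97M-V/def2-TZVP//B3LYP-D3(BJ)/def2-SVP in the gas phase. The fifth level leaves a -58.3 kcal/mol reaction energy in electronic energy between the separate, relaxed molecules of the two sides at M06-2X/6-31G(d)//B3LYP-D3(BJ)/def2-SVP in the gas phase.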